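As drawn, `[O:5]=[N+:3]=[CH-:9]` is a chain of three heavy atoms: the carbon C9 bears one hydrogen and the formal negative charge, the nitrogen N3 in the middle bears the formal positive charge, and the oxygen O5 closes the chain. The second molecule, `[H]/N=[CH:6]\N`, has one carbon, C6, which carries an imine nitrogen, an amino group and the hydrogen H6.

What has to change to reach `[H]/N=[C:6](N)/[CH:9]=[N:3]\[OH:5]`? In the product C6 is joined to C9, and the former H6 stands on O5. So C6-C9 forms, O5-H6 forms, and C6-H6 breaks. The imine nitrogen and the amino group stay on C6, and the chain from C9 through N3 to O5 stays intact.

All of this belongs to one reaction step with one saddle point. How high does that saddle point lie, and how does the answer depend on the level at which the energy is evaluated?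

A convention is needed before any energy is named: the level is B3LYP-D3(BJ)/def2-SVP in the gas phase and the energies are given in electronic energy, unless something else is named; a barrier is counted from the separated molecules. The other two levels enter as single points on those optimised structures.

What does each level give for the barrier? Across the three levels, the barrier in electronic energy above the separated molecules in the gas phase, always with the saddle point and the minima on both sides as optimised at B3LYP-D3(BJ)/def2-SVP, comes to 34.1 kcal/mol at B3LYP-D3(BJ)/def2-SVP, 43.3 kcal/mol at M06-2X/def2-TZVP and 39.9 kcal/mol at ωB97M-V/def2-TZVP.

How large is the difference against the geometry's own level? For the first of the two single-point levels, in electronic energy in the gas phase, the change from B3LYP-D3(BJ)/def2-SVP to M06-2X/def2-TZVP//B3LYP-D3(BJ)/def2-SVP raises the barrier, counted from the separated molecules, by 9.2 kcal/mol.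

And for the second single-point level? Here, in electronic energy in the gas phase, the change from B3LYP-D3(BJ)/def2-SVP to ωB97M-V/def2-TZVP//B3LYP-D3(BJ)/def2-SVP raises the barrier, counted from the separated molecules, by 5.7 kcal/mol.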